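`C[S@@:7](=[O:3])[CH2:9][CH2:6]C=O>>C[S:7][OH:3].O=C[CH:6]=[CH2:9]`

`C[S@:7](=[O:3])[CH2:9][CH2:6]C(F)(F)C(F)(F)F>>C[S:7][OH:3].FC(F)(F)C(F)(F)[CH:6]=[CH2:9]`

The two reactions shown share their class: either one, taken from left to right as drawn, is a sulfoxide syn elimination.

The formyl member and the pentafluoroethyl member differ in the group on C6, which is a formyl group in the one and a pentafluoroethyl group in the other. The left-hand side of each reaction holds one molecule, a sulfoxide in which S7 carries a methyl group, O3 and the methylene carbon C9, and C9 is joined to C6. The right-hand side holds two molecules. One is common to both members: a sulfenic acid, with S7 bound to the methyl group and to O3, and O3 bound to the former H6. The other is an alkene with C9 as its terminal methylene carbon and the varied group on C6. Both members share their bond changes: H6-O3 is a new bond, H6-C6 and C9-S7 are lost, S7-O3 drops to a single bond, and C6-C9 rises to a double bond. On each side the varied group stands directly on C6, an atom whose bonds change, and next to C9. The formyl group is attached through its carbonyl carbon, the pentafluoroethyl group through its difluoromethylene carbon, which bears the trifluoromethyl end.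

The level B3LYP-D3(BJ)/def2-SVP and the gas phase are common to the four reaction energies; a difference of 1.0 kcal/mol or less is too close to call; above that, the lower reaction energy is the more negative or less positive one; a reaction energy is, for both members, the difference between the separate, relaxed molecules of the two sides, left-hand side subtracted from right-hand side; the same structures, optimised at B3LYP-D3(BJ)/def2-SVP, are used for both kinds of energy, and the harmonic frequencies come from that level; free energy is meant at 298.15 K, with each molecule as an ideal gas at 1 atm; where one molecule becomes two, vibration is traded for the free motion of a further molecule, and the entropy so gained puts the reaction energy in free energy below the electronic one. For the reaction energy in electronic energy the calculation returns 11.4 kcal/mol for the formyl member and 14.8 kcal/mol for the pentafluoroethyl member; the difference comes to 3.4 kcal/mol, and the lower value belongs to the formyl member. The formyl member's reaction energy in free energy amounts to -3.1 kcal/mol, the pentafluoroethyl member's to -0.4 kcal/mol; the formyl member's reaction energy is the lower of the two, by 2.7 kcal/mol. Subtracting the formyl member's reaction energy from the pentafluoroethyl member's gives the energy of a formal exchange: the pentafluoroethyl member's reaction forwards, the formyl member's backwards. As the kind of energy changes, the formyl member's reaction energy shifts by -14.5 kcal/mol, the pentafluoroethyl member's by -15.2 kcal/mol; the difference reads +3.4 kcal/mol in electronic energy and +2.7 kcal/mol in free energy and so changes by 0.7 kcal/mol. In this class, where 80 pairs of 76 reactions are counted, the median shift of a reaction energy is 15.6 kcal/mol in size, the median change of a difference 0.8 kcal/mol; eight in ten differences change by 1.4 kcal/mol or less; a lower member can be named in electronic energy in 46 pairs: in free energy the same member is lower in 36, the other in none, and the call is too close in 10; this pair is one of the pairs counted for the class. For a pair of the class that was not counted, the difference in electronic energy serves as the estimate in free energy, to within 1.4 kcal/mol eight times out of ten; in 36 of the 46 ranked pairs the lower member stays the same; single reaction energies are shifted at least twice as much, 15.6 kcal/mol against 0.8 kcal/mol in the median; whether the harmonic treatment is right in itself, these counts do not say. This pair: a change of 0.7 kcal/mol in the difference, within the 1.4 kcal/mol that covers eight pairs in ten; the formyl member stays the lower member, in electronic energy and in free energy.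

How often such an estimate holds was counted on some computed cases of the class; for further cases it may hold less often.

With the geometries unchanged, a better level, ωB97M-V/def2-TZVP, gives electronic reaction energies of +17.4 kcal/mol for the formyl member and +21.1 kcal/mol for the pentafluoroethyl member. In free energy that makes +2.9 kcal/mol for the formyl member and +5.9 kcal/mol for the pentafluoroethyl member, which is uphill, not downhill.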